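`O=[N+]([O-])c1ccc([C:4]2=[CH:9][C@@H:10]3[CH:5]=[CH:11][C@H:6]2[C:7](=O)[O:8]3)cc1`

Two bonds have to break in this step, C6-C7 and C10-O8, and the drawing shows no bond forming between atoms that were apart.

The reaction as drawn is `O=[N+]([O-])c1ccc([C:4]2=[CH:9][C@@H:10]3[CH:5]=[CH:11][C@H:6]2[C:7](=O)[O:8]3)cc1>>O=[C:7]=[O:8].O=[N+]([O-])c1ccc(-[c:4]2[cH:6][cH:11][cH:5][cH:10][cH:9]2)cc1`.

As drawn, from left to right, this step is a retro-Diels-Alder loss of carbon dioxide from the bicyclic adduct of a 2-pyrone and an alkyne.

The reactant has a six-membered carbon ring spanned by a bridge of two atoms, a carbonyl carbon and an oxygen. The bridge runs from C6 through C7 and O8 to C10. C6 and C10 are the two bridgehead carbons, each bearing one hydrogen, and the ring runs between them one way through C4 and C9 and the other way through C11 and C5. C4 carries the nitrophenyl group, whose nitro group stands para to C4, and the ring holds two drawn double bonds, C4-C9 and C11-C5.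

On the product side the carbons C4, C6, C11, C5, C10 and C9 make up a benzene ring, joined through C4 to the nitrophenyl ring. C7 and O8 leave as carbon dioxide, and O8-C7 rises to a double bond. The carbonyl oxygen on C7 stays there. Each of C6 and C10 gives up its link to the bridge, so the departing fragment takes both bridge atoms with it.

Now to the path itself. Energies are given in electronic energy at B3LYP-D3(BJ)/def2-SVP in the gas phase, unless something else is named, and a barrier is counted from the minimum at the reactant end of the path. Throughout, by bond order is meant the Wiberg bond order in the IAO basis. The path has a single stage. The atoms to watch are C7 on C6 and O8 on C10. 5% into the stretch of the path in which the bonds change, the electronic energy at B3LYP-D3(BJ)/def2-SVP in the gas phase stands at 5.4 kcal/mol above the minimum at the reactant end of the path; C6-C7 is 1.58 Å long (bond order 0.86), C10-O8 is 1.63 Å long (0.78).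

Where does the transition state lie? The transition state lies at 35% of the stretch of the path in which the bonds change. Judged by how far the bond changes have come at the transition state, 39% on average (under 40% early, over 60% late), the transition state is early; the per cent of the stretch says where it lies on the way, which is another measure.

How high is the climb to that saddle point? The calculation gives a barrier of 14.4 kcal/mol in electronic energy above the minimum at the reactant end of the path at B3LYP-D3(BJ)/def2-SVP in the gas phase. Beside it stands a barrier of 19.1 kcal/mol in electronic energy above the minimum at the reactant end of the path at ωB97M-V/def2-TZVP//B3LYP-D3(BJ)/def2-SVP in the gas phase.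

Look again at C6-C7 and C10-O8, now at the saddle point. 35% into the stretch of the path in which the bonds change, the electronic energy at B3LYP-D3(BJ)/def2-SVP in the gas phase stands at 14.4 kcal/mol above the minimum at the reactant end of the path; C6-C7 is 1.74 Å long (bond order 0.66), C10-O8 is 1.93 Å long (0.45). The point at 35% of that stretch is not the path's end: its energy stands 68.0 kcal/mol above the minimum at the product end of the path. The step carries a -53.6 kcal/mol reaction energy in electronic energy between the minima at the two ends of the path at B3LYP-D3(BJ)/def2-SVP in the gas phase.

Do C6-C7 and C10-O8 change together, or one after the other? Along the path C6-C7 lags behind C10-O8. C10-O8 is half changed at 35% of the stretch of the path in which the bonds change, and C6-C7 is half changed at 51% of that stretch.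

Which of the two has come further at the transition state? At the transition state, C10-O8 is further along than C6-C7.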